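`[H]/N=[CH:9]\[C:6](C)(C)[NH:5][NH:3]N`

Two methyl groups sit on C6, the carbon that links the imine carbon C9 to a chain of three nitrogen atoms. The reaction as drawn is `[H]/N=[CH:9]\[C:6](C)(C)[NH:5][NH:3]N>>C[C:6](C)=[NH:5].[H]/N=[CH:9]\[NH:3]N`. Sorted by what happens to the bonds, this step stands with steps that start from one molecule, from a public data set, recomputed alike, in which likewise a carbon-nitrogen bond forms, a carbon-carbon bond breaks, a nitrogen-nitrogen bond breaks and a carbon-nitrogen single bond becomes a double bond. The sorting looks at the changing bonds and at which of them share an atom, at nothing beyond in the molecule; the members hold up to 9 non-hydrogen atoms. The reactant is an open-chain molecule. C9 bears one hydrogen and a double bond to an imine nitrogen that has a hydrogen of its own. C6 carries no hydrogen, and its four neighbours are the two methyl carbons, C9 and N5. N5 and N3 each bear one hydrogen, and N3 also carries the terminal amino group. C6-C9 breaks, N5-N3 breaks, N3-C9 forms, and C6-N5 rises to a double bond. At the saddle point, the reacting atoms form a ring of four atoms. Two molecules result from the one reactant. The first is the imine of acetone, in which C6 bears a double bond to N5, and N5 bears one hydrogen. The second is a formamidine with an amino group on N3, in which C9 is now bonded to N3. On geometries from B3LYP-D3(BJ)/def2-SVP throughout: electronic energies in the gas phase, with barriers from the minimum at the reactant end of the path. From M06-2X/def2-TZVP to ωB97M-V/def2-TZVP this step's barrier goes from 71.6 kcal/mol to 70.9 kcal/mol: by -0.7 kcal/mol. Eight of ten of the 57 steps of its class computed alike show a move between -1.8 kcal/mol and -0.1 kcal/mol, with a median of -1.0 kcal/mol: this step lies inside that span. What carries over to a next step computed alike is the barrier at M06-2X/def2-TZVP plus the class's median, with an allowance of 0.9 kcal/mol, as an estimate of the barrier at ωB97M-V/def2-TZVP: of the steps counted, eight of ten or more bear that out. If nothing is added, this step's barrier at M06-2X/def2-TZVP is 0.7 kcal/mol off the one at ωB97M-V/def2-TZVP; adding the median gives 70.6 kcal/mol and leaves 0.3 kcal/mol: within the allowance. This step belongs to the 57 steps counted.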